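First question: how high is the barrier when this ruthenium hydride meets this ketone? Here is the step: `OC[C@H]1OC[C:7](=[O:1])C[C@@H]1[OH:2].[RuH:4]<-1<-2<-3<-4<-5<-6(<-[c]7([cH]1[c]2(C)[cH]5[c]3(C)[cH]47)C)[N](CC[NH2:8]6)S(=[O:5])(=O)C>>OC[C@H]1OC[C@H:7]([OH:1])C[C@@H]1[OH:2].[Ru:4]<-1<-2<-3<-4<-56(<-[c]7(C)[cH]1[c]5([cH]4[c]2(C)[cH]73)C)[N](S(=[O:5])(C)=O)CC[NH:8]6`

As drawn, the step is a transfer of two hydrogens, one from ruthenium and one from nitrogen, to a carbonyl group. The ligands of Ru4 at the start include mesitylene and a mesylated ethylenediamine. Ru4 also carries hydride H4, and N8 of the diamine carries proton H8. OrbMol v2 (a neural network potential) gave both energies and geometries. Ketone carbon C7 and its oxygen O1 sit on a six-membered ring with a ring oxygen, a hydroxymethyl group and a hydroxyl group bearing H2. That H2 and sulfonyl oxygen O5 are worth watching too. By the drawing, C7-H4 and O1-H8 form while Ru4-H4 and N8-H8 break.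

The forecaster was given the drawing, the kind of step, the method and a note on the starting form, but no number. The forecaster reasoned that the cyclic transfer was concerted but uneven, with hydride H4 moving from Ru4 to C7 first and proton H8 leaving N8 later. It judged that the ring oxygen beside the alpha carbon made C7 more electrophilic than the carbonyl carbon of a simple dialkyl ketone. It weighed the mesyl group, which it took to make the N8 proton more acidic but the metal less hydridic, against the electron-rich mesitylene, and it expected a low barrier. It also reasoned that a starting minimum probably held by a hydrogen bond between N8-H8 and O1 cost the barrier some of the advantage of pre-association. For the overall energy, it set the gain of trading a carbon-oxygen pi bond for carbon-hydrogen and oxygen-hydrogen bonds against the loss of the metal hydride and nitrogen-hydrogen bonds, and it expected a near-balanced, slightly uphill step. It concluded that the saddle sat fairly centrally, with the forming bond to H4 still long and Ru4-H4 moderately stretched.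

OrbMol v2 was fitted to ωB97M-V/def2-TZVPD; a small network taught at this level on similar steps corrected its electronic energies. At the start and at the end the two molecules make up one complex. Barriers are counted from the starting form, in gas-phase electronic energy. The step faces a 15.7 kcal/mol barrier. Just one starting arrangement and conformer of the partners was followed. On the barrier the forecaster gave 9.0 kcal/mol, which is 6.7 kcal/mol too low. The second minimum sits 5.1 kcal/mol above the first. The guess for end minus start, 3.0 kcal/mol, turned out 2.1 kcal/mol too low. Zero-point energy is missing from the electronic energies, and a hydrogen moves in this step.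

Now the geometry. At the transition state the hydride lies nearer to carbon than to the metal but still bridges both, and the proton is on the move. C7-H4 is 1.23 Å at the transition state, and at the saddle point Ru4-H4 is 1.86 Å. For C7-H4 in the transition structure the guess was 1.55 Å, 0.32 Å too long, and the forecast of 1.75 Å for Ru4-H4 at the transition state came out 0.11 Å too short. At the saddle point O1-H8 comes to 1.31 Å, and at the transition state N8-H8 measures 1.19 Å. O1-C7 is 1.33 Å at the saddle point, and Ru4-N8 is 2.09 Å at the transition state. The angle Ru4-H4-C7 is 153° at the transition state, and the angle N8-H8-O1 measures 166° at the saddle. In the reactant form the contact H2···O5 is 1.9 Å, at the saddle point 2.1 Å, in the product form 2.0 Å. No bond lengths are given for the start and the end, as too few were checked. The path runs through to the alcohol, and it is less sure that no ion pair, with the hydride alone moved, lies on the way behind a saddle point of its own. The other steps of the cycle were not calculated.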